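Reading the left side of `C[C@H:4]1[CH:5]=[C:6](c2ccncc2)[CH2:9][C:1]1=[O:8]>>C/[CH:4]=[CH:5]/[C:6](c1ccncc1)=[CH2:9].[C-:1]#[O+:8]`: a five-membered ring holding one ketone carbon, C1, with its oxygen O8. On one side of C1 stands C4, which bears a methyl group and one hydrogen and is a stereocentre as drawn. On the other side stands C9, a methylene. C4 is bonded to C5, C5 carries one hydrogen and a double bond to C6, and C6 bears a six-membered ring of five carbons and one nitrogen, joined through the carbon opposite that nitrogen. C6 then closes the five-membered ring through C9. So C1 is held in the ring by two single bonds, C4-C1 and C9-C1, and each of its two ring neighbours is bonded to one end of the C5-C6 double bond.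

Now the right side. The five-membered ring is gone. Two bonds break, C4-C1 and C9-C1, and C1 leaves with O8 as carbon monoxide, drawn with a formal minus on carbon and a formal plus on oxygen. What stays behind is an open chain of four carbons: C4, C5, C6, C9. C4-C5 rises to a double bond, C6-C9 rises to a double bond, and C5-C6 drops to a single bond. The product is a diene with the methyl group on the C4 end and a methylene at the C9 end, and the six-membered ring stays on C6. C4 is no stereocentre on this side. The methyl group and the six-membered ring keep their own bonds as drawn, so every bond that changes lies in the five-membered ring or between C1 and O8.

How high is the saddle point for pulling carbon monoxide out of this ring?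

Each number in a solvent rests on single points at the gas-phase geometries, in electronic energy at B3LYP-D3(BJ)/def2-SVP, and is set against the gas phase; the barrier is counted from the minimum at the reactant end of the path; up to 0.5 kcal/mol counts as about the same.

For the departure of carbon monoxide from the ring, the calculation finds a barrier of 52.6 kcal/mol in the gas phase.

For acetonitrile, the conductor-like model raises the barrier by 2.1 kcal/mol; SMD raises it by 3.6 kcal/mol.

For toluene, the conductor-like model raises the barrier by 1.2 kcal/mol; SMD raises it by 2.6 kcal/mol.

Acetonitrile leaves the barrier 0.9 kcal/mol above where toluene leaves it, both in the conductor-like model.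

The charges are IAO charges.

The labelled atoms are the five ring atoms as drawn, C1, C4, C5, C6 and C9, plus the oxygen O8: C4-C1 and C9-C1 break, C4-C5 rises to a double bond, C6-C9 rises to a double bond, C5-C6 drops to a single bond, and C1-O8 goes from the double bond of the ketone to the triple bond of carbon monoxide.

Signs aside, the labelled atoms bear 0.41 e less charge at the transition state than at the reactant end of the path.

In every 100 steps computed alike whose labelled atoms bear over 0.10 e less charge, signs aside, at the transition state, acetonitrile in the conductor-like model lowers the barrier in 31, raises it in 33 and leaves it about the same in 36: this step belongs to the 33 with the higher barrier; in SMD acetonitrile raises this step's barrier.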